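`C[C@@H:9]([O:1][CH:5]=[CH2:6])[C:4]#[C:2]c1cccc(F)c1`

Notes to self, propargyl step. Start with what is drawn. C9 carries a methyl group and a hydrogen, and it links the ether oxygen O1 to the alkyne carbon C4. C4 is triply bonded to C2, and C2 carries a phenyl ring with fluorine in the meta position. On the other side of O1 sits C5, which bears one hydrogen and is double-bonded to the terminal methylene carbon C6.

The reaction: `C[C@@H:9]([O:1][CH:5]=[CH2:6])[C:4]#[C:2]c1cccc(F)c1>>C[CH:9]=[C:4]=[C:2](c1cccc(F)c1)[CH2:6][CH:5]=[O:1]`.

Reading across it, C6-C2 forms and O1-C9 breaks. C5-O1 rises to a double bond, C6-C5 drops to a single bond, and C9-C4 rises to a double bond. C4-C2 goes from triple to double, so C9, C4 and C2 end up as an allene and C5 as an aldehyde carbon. At the transition state the reacting atoms form a ring of six atoms.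

As drawn, from left to right, this step is a propargyl Claisen-type [3,3]-sigmatropic rearrangement to an allene.

In the computed transition state, the group on the carbon losing its bond to oxygen is pseudo-equatorial: seen along the breaking bond, it lies farther than that carbon's hydrogen from the carbon beyond the oxygen; the pseudo-axial arrangement was not computed, so this barrier is that of the pseudo-equatorial arrangement alone and is not shown to be the reaction's lowest.

Now the forecast from the structures alone. Two features should pull the barrier down. The forecaster reasoned that the methyl group on C9 would better support positive character developing there. It reasoned that the aryl ring on C2 would delocalise the bonding developing at C2. The alkyne would have to bend to bring C2 within bonding distance of C6, and that bending should cost energy. The forecaster concluded that the two gains would outweigh the cost.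

The forecaster reasoned that trading a carbon-oxygen single bond and a carbon-carbon double bond for a carbonyl double bond and a carbon-carbon single bond would release energy. It thought that turning the alkyne into an allene would trim that gain. The aryl and methyl groups flanking the allene should restore some stabilisation. The forecaster concluded that the reaction would run downhill.

Time to pin down the convention. Unless something else is named, an energy here is an electronic energy at ωB97M-V/def2-TZVP on geometries from B3LYP-D3(BJ)/def2-SVP in the gas phase, and a barrier is counted from the reactant at its lowest located minimum.

On that convention the calculation arrives at a barrier in electronic energy above the reactant at its lowest located minimum at ωB97M-V/def2-TZVP//B3LYP-D3(BJ)/def2-SVP in the gas phase that comes to 33.8 kcal/mol.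

The blind forecast of 29.0 kcal/mol for the barrier in electronic energy above the reactant at its lowest located minimum at ωB97M-V/def2-TZVP//B3LYP-D3(BJ)/def2-SVP in the gas phase was 4.8 kcal/mol too low.

Next, the kinds of energy, one rung at a time. The vibrational ground level brings in a barrier in electronic energy with zero-point energy above the reactant at its lowest located minimum at ωB97M-V/def2-TZVP//B3LYP-D3(BJ)/def2-SVP in the gas phase that comes to 31.7 kcal/mol.

Enthalpy comes in as a barrier in enthalpy above the reactant at its lowest located minimum at ωB97M-V/def2-TZVP//B3LYP-D3(BJ)/def2-SVP in the gas phase that comes to 31.6 kcal/mol.

The harmonic treatment gives a barrier in free energy (harmonic, 1 atm) above the reactant at its lowest located minimum at ωB97M-V/def2-TZVP//B3LYP-D3(BJ)/def2-SVP in the gas phase that comes to 31.0 kcal/mol.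

With Grimme's handling of the low modes, the figure is a barrier in free energy (low modes after Grimme, 1 atm) above the reactant at its lowest located minimum at ωB97M-V/def2-TZVP//B3LYP-D3(BJ)/def2-SVP in the gas phase that comes to 31.4 kcal/mol.

The standard state is the reference concentration or pressure to which a free energy is tied, and for a dissolved species that reference is a fixed molarity.

Referred to molarity, the harmonic treatment yields a barrier in free energy (harmonic, 1 M) above the reactant at its lowest located minimum at ωB97M-V/def2-TZVP//B3LYP-D3(BJ)/def2-SVP in the gas phase that comes to 31.0 kcal/mol.

The Grimme version on that footing stands as a barrier in free energy (low modes after Grimme, 1 M) above the reactant at its lowest located minimum at ωB97M-V/def2-TZVP//B3LYP-D3(BJ)/def2-SVP in the gas phase that comes to 31.4 kcal/mol.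

The place where the count starts is a choice too. Back in electronic energy, counting from where the path itself sets out gives a barrier in electronic energy above the minimum at the reactant end of the path at ωB97M-V/def2-TZVP//B3LYP-D3(BJ)/def2-SVP in the gas phase that comes to 32.2 kcal/mol.

Last, where the step leads, which is the allene aldehyde `CC=C=C(CC=O)c1cccc(F)c1`.

The path closes with a reaction energy in electronic energy between the minima at the two ends of the path at ωB97M-V/def2-TZVP//B3LYP-D3(BJ)/def2-SVP in the gas phase that comes to -19.4 kcal/mol.

The geometry level reports a reaction energy in electronic energy between the minima at the two ends of the path at B3LYP-D3(BJ)/def2-SVP in the gas phase that comes to -20.7 kcal/mol.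

The separate molecules come out with a reaction energy in electronic energy between the separate, relaxed molecules of the two sides at ωB97M-V/def2-TZVP//B3LYP-D3(BJ)/def2-SVP in the gas phase that comes to -18.7 kcal/mol.

The blind forecast of -15.0 kcal/mol for the reaction energy in electronic energy between the separate, relaxed molecules of the two sides at ωB97M-V/def2-TZVP//B3LYP-D3(BJ)/def2-SVP in the gas phase was 3.7 kcal/mol too high.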